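Both paths start from one molecule, `O=[C:3]1[CH:6]=[CH:1][C@@H:8]1C1CCC1`, and both run through one ring opening. The molecule is a four-membered ring ketone that carries a second four-membered ring, a cyclobutyl group. In the labels, C3 is the carbonyl carbon, C6 and C1 share the ring's double bond, and C8 holds a hydrogen and the cyclobutyl group. The step on the Z-alkene path is drawn as `O=[C:3]1[CH:6]=[CH:1][C@@H:8]1C1CCC1>>O=[C:3]=[CH:6]/[CH:1]=[CH:8]\C1CCC1`.

What has to change in the bonds? As for bonds and charges, the charges are IAO charges and the bond orders are of Wiberg's kind, in the IAO basis, at B3LYP-D3(BJ)/def2-SVP. In the drawing, C3-C8 breaks and the ketone ring opens into a chain. C3-C6 rises to a double bond, C1-C8 rises to a double bond, and C6-C1 drops to a single bond. C3 ends up between the oxygen and C6, with a double bond to each. These changes belong to both paths, and the cyclobutyl ring stays intact on C8.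

Where, then, do the paths part? They part in the name of the new alkene at C1-C8. The Z-alkene path ends at `O=[C:3]=[CH:6]/[CH:1]=[CH:8]\C1CCC1`, with C6 and the cyclobutyl group on the same side of that double bond. The E-alkene path ends at `O=C=C/C=C/C1CCC1`, with those two groups on opposite sides. Several questions are open. Where on the path does each saddle point stand? How high is each barrier? What differs between the two transition states, and what differs between the two products?

Take the place on the path to begin with. Following each path from the shared reactant to its saddle point, the transition state is central in both paths.

Now the heights. The setting, unless another is named: electronic energy, ωB97M-V/def2-TZVP//B3LYP-D3(BJ)/def2-SVP, the gas phase, with a barrier measured from the reactant at its lowest located minimum. With both saddle points located, from the Z-alkene path to the E-alkene path the barrier in electronic energy above the reactant at its lowest located minimum at ωB97M-V/def2-TZVP//B3LYP-D3(BJ)/def2-SVP in the gas phase goes down by 2.9 kcal/mol, from 30.8 kcal/mol to 27.9 kcal/mol. Set side by side, the E-alkene path is favoured over the Z-alkene path, of the paths computed.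

What do the two transition states show at the ends of the breaking bond? For C3 and C8, the two paths are about the same in the charge on C3 and the charge on C8, all at the transition state.

How do the two products stand against the reactant they share? For the two ends of the step, the reaction energy in electronic energy between the reactant and the product, each at its lowest located minimum at ωB97M-V/def2-TZVP//B3LYP-D3(BJ)/def2-SVP in the gas phase on the E-alkene path, -3.3 kcal/mol, is lower than that on the Z-alkene path, -2.1 kcal/mol.

And what do the energies from the geometry optimisation give for the two saddle points? Here the barrier in electronic energy above the reactant at its lowest located minimum at B3LYP-D3(BJ)/def2-SVP in the gas phase on the Z-alkene path, 28.0 kcal/mol, is higher than that on the E-alkene path, 25.1 kcal/mol.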